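Two bonds are at stake in `C/[N:3]=[C:4](\C(F)(F)F)[O:1][c:8]1cccc(C#N)c1>>C[N:3]([C:4](C(F)(F)F)=[O:1])[c:8]1cccc(C#N)c1`: C8-N3 has to form and C8-O1 has to break. The aromatic ring, which carries the cyano group, is attached through C8 in both structures. It starts out on O1 and ends up on N3. Both of those atoms sit on C4, which bears the trifluoromethyl group, and N3 also carries a methyl group. The drawing demands a change in the middle of the chain as well: O1-C4 rises to a double bond and C4-N3 drops to a single bond. As drawn, from left to right, this step is a Chapman rearrangement.

The saddle point and the minima on both sides were optimised at B3LYP-D3(BJ)/def2-SVP in the gas phase. Every other level here is a single point on those structures. How high is the barrier at the level of the geometry? What do the other levels give for this same saddle point? And how far apart do the numbers lie? Energies are given in electronic energy at B3LYP-D3(BJ)/def2-SVP in the gas phase and a barrier is counted from the reactant at its lowest located minimum, unless something else is named.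

The move of the ring from O1 to N3 faces a 43.0 kcal/mol barrier at B3LYP-D3(BJ)/def2-SVP in the gas phase, in electronic energy, above the reactant at its lowest located minimum. The first single point gives a 42.3 kcal/mol barrier at PBE0-D3(BJ)/def2-SVP//B3LYP-D3(BJ)/def2-SVP in the gas phase, in electronic energy, above the reactant at its lowest located minimum. The second single point, on the very same structures, comes to a 44.3 kcal/mol barrier at ωB97X-D/def2-SVP//B3LYP-D3(BJ)/def2-SVP in the gas phase, in electronic energy, above the reactant at its lowest located minimum.

The product has its carbon-oxygen double bond at C4 and the ring on N3. What is the energy balance between the two ends of the step? The balance comes to a reaction energy of -19.4 kcal/mol at B3LYP-D3(BJ)/def2-SVP in the gas phase, in electronic energy, between the reactant and the product, each at its lowest located minimum. Next comes a reaction energy of -20.3 kcal/mol at PBE0-D3(BJ)/def2-SVP//B3LYP-D3(BJ)/def2-SVP in the gas phase, in electronic energy, between the reactant and the product, each at its lowest located minimum. Then comes a reaction energy of -20.8 kcal/mol at ωB97X-D/def2-SVP//B3LYP-D3(BJ)/def2-SVP in the gas phase, in electronic energy, between the reactant and the product, each at its lowest located minimum.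

Now the barriers once more, each single point set against the level of the geometry. For the first single point, in electronic energy in the gas phase, the change from B3LYP-D3(BJ)/def2-SVP to PBE0-D3(BJ)/def2-SVP//B3LYP-D3(BJ)/def2-SVP moves the barrier, counted from the reactant at its lowest located minimum, by 0.7 kcal/mol: the two values count as about the same. For the second, in electronic energy in the gas phase, the change from B3LYP-D3(BJ)/def2-SVP to ωB97X-D/def2-SVP//B3LYP-D3(BJ)/def2-SVP raises the barrier, counted from the reactant at its lowest located minimum, by 1.3 kcal/mol.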